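How high is the barrier for this ring to lose its sulfur dioxide, and is there only one number for it?

Let us begin with the drawing: `C[C@H:9]1[CH:7]=[C:1](c2ccncc2)[CH2:8][S:2]1(=O)=O>>C/[CH:9]=[CH:7]\[C:1](c1ccncc1)=[CH2:8].O=[S:2]=O`. The ring has five atoms, S2, C8, C1, C7 and C9. S2 carries two oxygens and is bonded to both C8 and C9. C9 carries a methyl group and one hydrogen, while C8 is a plain methylene carbon. C1 bears the pyridine ring and is double-bonded to C7. As drawn, from left to right, this step is a cheletropic loss of sulfur dioxide from a 3-sulfolene to a diene. As drawn, C9-S2 and C8-S2 break, C7-C1 drops to a single bond, C9-C7 rises to a double bond, and C1-C8 rises to a double bond.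

From the structures, the forecaster reasoned that the methyl group would weaken C9-S2, since an alkyl group should steady the radical-like character developing at C9. It expected the pyridine ring on C1 to help the saddle point in a smaller but parallel way through conjugation. The barrier should then lie a little under that of the unsubstituted sulfolene. For the whole step, the forecaster reasoned that two carbon-sulfur single bonds would be traded for a strong sulfur-oxygen framework and a conjugated diene. It expected a net cost in energy, trimmed by the added conjugation and the alkyl group.

Now to your question, and we need a convention: barriers are counted from the reactant at its lowest located minimum; unless something else is named they are given in electronic energy, in the gas phase, at ωB97M-V/def2-TZVP//B3LYP-D3(BJ)/def2-SVP. For this step the calculation finds a barrier in electronic energy above the reactant at its lowest located minimum at ωB97M-V/def2-TZVP//B3LYP-D3(BJ)/def2-SVP in the gas phase that comes to 38.0 kcal/mol. The blind forecast of 34.0 kcal/mol for the barrier in electronic energy above the reactant at its lowest located minimum at ωB97M-V/def2-TZVP//B3LYP-D3(BJ)/def2-SVP in the gas phase lies 4.0 kcal/mol under the calculated value.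

So is that the only number? The minimum at the reactant end of the path is a second place to start counting, and it carries a barrier in electronic energy above the minimum at the reactant end of the path at ωB97M-V/def2-TZVP//B3LYP-D3(BJ)/def2-SVP in the gas phase that comes to 37.4 kcal/mol.

Next, keep the structures and change the method. On the geometries optimised at B3LYP-D3(BJ)/def2-SVP, the saddle point's and those of the minima on both sides, the barrier in electronic energy above the reactant at its lowest located minimum in the gas phase comes to 23.7 kcal/mol at B3LYP-D3(BJ)/def2-SVP, 34.3 kcal/mol at M06-2X/6-31G(d), 32.8 kcal/mol at ωB97X-D/def2-SVP and 38.0 kcal/mol at ωB97M-V/def2-TZVP. Set against B3LYP-D3(BJ)/def2-SVP, M06-2X/6-31G(d)//B3LYP-D3(BJ)/def2-SVP raises the barrier, counted from the reactant at its lowest located minimum, by 10.6 kcal/mol, both in electronic energy in the gas phase. In the same comparison, set against B3LYP-D3(BJ)/def2-SVP, ωB97X-D/def2-SVP//B3LYP-D3(BJ)/def2-SVP raises the barrier, counted from the reactant at its lowest located minimum, by 9.1 kcal/mol, both in electronic energy in the gas phase.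

Where does the step lead? The path ends at a 14.2 kcal/mol reaction energy in electronic energy between the minima at the two ends of the path at ωB97M-V/def2-TZVP//B3LYP-D3(BJ)/def2-SVP in the gas phase. It also carries a 2.0 kcal/mol reaction energy in electronic energy between the minima at the two ends of the path at B3LYP-D3(BJ)/def2-SVP in the gas phase. The step closes with a 20.1 kcal/mol reaction energy in electronic energy between the separate, relaxed molecules of the two sides at ωB97M-V/def2-TZVP//B3LYP-D3(BJ)/def2-SVP in the gas phase. The blind forecast of 4.0 kcal/mol for the reaction energy in electronic energy between the separate, relaxed molecules of the two sides at ωB97M-V/def2-TZVP//B3LYP-D3(BJ)/def2-SVP in the gas phase lies 16.1 kcal/mol under the calculated value.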